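`C1CC1S[C:5]([O:4][CH2:2][CH:3]=[CH2:8])=[S:7]`

Let us draw the ring in which the bonds change: at the saddle point of this step, six atoms, C5, O4, C2, C3, C8 and S7, form a ring, and its shape is a chair. We write the step out as drawn: `C1CC1S[C:5]([O:4][CH2:2][CH:3]=[CH2:8])=[S:7]>>C1CC1S[C:5](=[O:4])[S:7][CH2:8][CH:3]=[CH2:2]`. As drawn, from left to right, this step is a [3,3] rearrangement of an O-allylic thiono compound to the S-allylic thiolo compound, drawn as one step.

Let us read the left side. O4 joins C5 to the allyl chain, C2 is the carbon on O4, and C3 and C8 share the double bond. C5 also carries S7 by a double bond, along with a second sulfur that bears the three-membered ring. On the right side S7 holds C8 and O4 has parted from C2: S7-C8 forms and O4-C2 breaks. The drawn bonds between them change as well: C5-O4 rises to a double bond, S7-C5 drops to a single bond, C2-C3 rises to a double bond and C3-C8 drops to a single bond.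

We optimise the saddle point and the minima on both sides at B3LYP-D3(BJ)/def2-SVP, and each other level on our list is a single point on those geometries. What does each of those levels do to the barrier of this step? How high is the barrier at each level? And what reaction energy does each level give?

The setting, unless another is named: electronic energy, B3LYP-D3(BJ)/def2-SVP, the gas phase, with a barrier measured from the reactant at its lowest located minimum. We take the shifts before the barriers, one functional after another, and within a functional one basis set after another. In the calculation, from B3LYP-D3(BJ)/def2-SVP to PBE0-D3(BJ)/def2-SVP//B3LYP-D3(BJ)/def2-SVP the barrier, counted from the reactant at its lowest located minimum, rises by 3.0 kcal/mol; both barriers are in electronic energy in the gas phase. Now we keep that functional and change the basis set. From B3LYP-D3(BJ)/def2-SVP to PBE0-D3(BJ)/def2-TZVP//B3LYP-D3(BJ)/def2-SVP the barrier, counted from the reactant at its lowest located minimum, rises by 1.6 kcal/mol; both barriers are in electronic energy in the gas phase. We turn to a level with a different functional and a different basis set. From B3LYP-D3(BJ)/def2-SVP to M06-2X/6-311+G(d,p)//B3LYP-D3(BJ)/def2-SVP the barrier, counted from the reactant at its lowest located minimum, rises by 4.0 kcal/mol; both barriers are in electronic energy in the gas phase. One more level remains on the board, with a functional of its own. From B3LYP-D3(BJ)/def2-SVP to ωB97X-D/def2-TZVP//B3LYP-D3(BJ)/def2-SVP the barrier, counted from the reactant at its lowest located minimum, rises by 5.1 kcal/mol; both barriers are in electronic energy in the gas phase.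

With the shifts on the board, we write down the barriers themselves in the same order of levels, beginning with the geometry's own. The calculation gives a barrier of 25.3 kcal/mol at B3LYP-D3(BJ)/def2-SVP in the gas phase, in electronic energy, above the reactant at its lowest located minimum. Beside it we write a barrier of 28.3 kcal/mol at PBE0-D3(BJ)/def2-SVP//B3LYP-D3(BJ)/def2-SVP in the gas phase, in electronic energy, above the reactant at its lowest located minimum. The next entry is a barrier of 26.9 kcal/mol at PBE0-D3(BJ)/def2-TZVP//B3LYP-D3(BJ)/def2-SVP in the gas phase, in electronic energy, above the reactant at its lowest located minimum. Under that comes a barrier of 29.3 kcal/mol at M06-2X/6-311+G(d,p)//B3LYP-D3(BJ)/def2-SVP in the gas phase, in electronic energy, above the reactant at its lowest located minimum. The list of barriers closes with a barrier of 30.4 kcal/mol at ωB97X-D/def2-TZVP//B3LYP-D3(BJ)/def2-SVP in the gas phase, in electronic energy, above the reactant at its lowest located minimum.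

Now the reaction energies, level by level, in that same order. Our opening entry is a reaction energy of -13.8 kcal/mol at B3LYP-D3(BJ)/def2-SVP in the gas phase, in electronic energy, between the reactant and the product, each at its lowest located minimum. Beside it stands a reaction energy of -13.8 kcal/mol at PBE0-D3(BJ)/def2-SVP//B3LYP-D3(BJ)/def2-SVP in the gas phase, in electronic energy, between the reactant and the product, each at its lowest located minimum. The next entry is a reaction energy of -15.9 kcal/mol at PBE0-D3(BJ)/def2-TZVP//B3LYP-D3(BJ)/def2-SVP in the gas phase, in electronic energy, between the reactant and the product, each at its lowest located minimum. Under that we write a reaction energy of -14.2 kcal/mol at M06-2X/6-311+G(d,p)//B3LYP-D3(BJ)/def2-SVP in the gas phase, in electronic energy, between the reactant and the product, each at its lowest located minimum. The board ends with a reaction energy of -15.8 kcal/mol at ωB97X-D/def2-TZVP//B3LYP-D3(BJ)/def2-SVP in the gas phase, in electronic energy, between the reactant and the product, each at its lowest located minimum.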